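`CO/[CH:5]=[CH:2]/[CH:1]=[CH:3]/C.FC(F)(F)[CH:9]=[O:6]`

The ring of atoms in which the bonds change runs through C5, C2, C1, C3, C9 and O6 and back to C5 in the reaction `CO/[CH:5]=[CH:2]/[CH:1]=[CH:3]/C.FC(F)(F)[CH:9]=[O:6]>>CO[C@H:5]1[CH:2]=[CH:1][C@@H:3](C)[C@@H:9](C(F)(F)F)[O:6]1`. The step drawn here, read from left to right, is a hetero-Diels-Alder reaction of a diene with a heterodienophile. The diene is `C/[CH:3]=[CH:1]/[CH:2]=[CH:5]/OC`, an open chain in which the double bonds C5-C2 and C3-C1 are joined by the single bond C1-C2. Its two end carbons are substituted differently: C5 bears a methoxy group and C3 bears a methyl group. The heterodienophile is the aldehyde `[O:6]=[CH:9]C(F)(F)F`, with its carbon-oxygen double bond between C9 and O6 and a trifluoromethyl group on C9. The product side holds one molecule, `CO[C@H:5]1[CH:2]=[CH:1][C@@H:3](C)[C@@H:9](C(F)(F)F)[O:6]1`, a ring of five carbons and one oxygen. Two new bonds appear in it: C3-C9 forms between the methyl-bearing end of the diene and the aldehyde carbon, and C5-O6 forms between the methoxy-bearing end and the aldehyde oxygen. C5-C2 drops to a single bond, C3-C1 drops to a single bond, and C9-O6 drops to a single bond, while C1-C2 rises to a double bond. On the product side, C5 is bonded to two oxygens, O6 and the methoxy oxygen, and the methyl and trifluoromethyl groups stand on the neighbouring ring atoms C3 and C9. C5, C3 and C9 are all stereocentres, each drawn with a defined configuration. The level is B3LYP-D3(BJ)/def2-SVP in the gas phase, for geometries and harmonic frequencies too; in this class two molecules become one; a reaction energy here is the product side's energy less the reactant side's, taken between the separate, relaxed molecules of the two sides; free energies are for ideal gases at 298.15 K, each species at 1 atm. A correction of +20.3 kcal/mol leads from this step's reaction energy of -34.3 kcal/mol in electronic energy to -14.0 kcal/mol in free energy. By itself the entropy term is +16.6 kcal/mol: of two molecules' translation and rotation only one molecule's is left in the product; the remaining +3.7 kcal/mol of the correction comes from zero-point energy and thermal enthalpy. Class aside, over 22,021 computed steps in which two molecules become one, none larger than 28 non-hydrogen atoms, +18.1 kcal/mol is the median correction, and from +16.1 kcal/mol to +19.7 kcal/mol lie four in five; for a step whose class is not counted, that gives: electronic reaction energy plus 18.1 kcal/mol, margin 2.0 kcal/mol. That margin comes from the classes counted, most of them cycloadditions, and does not hold for every class: many steps that join two molecules add only about 15 kcal/mol. Within the class, over 648 counted steps, the correction has its median at +18.7 kcal/mol; +17.1 kcal/mol to +19.4 kcal/mol holds four of five; the step told here stands over that range. The reaction energy in free energy of a further step of this class is estimated by its electronic reaction energy plus 18.7 kcal/mol, the margin being 1.6 kcal/mol, that range's farthest reach from its median; neither margin says how accurate a reaction energy is at this level: each measures the spread of the correction. This step by the coarser rule: -16.2 kcal/mol, against -14.0 kcal/mol from the calculation, a gap of 2.2 kcal/mol, outside that rule's margin of 2.0 kcal/mol. The class's rule, worked likewise: -34.3 kcal/mol plus 18.7 kcal/mol gives -15.6 kcal/mol, 1.6 kcal/mol from the computed -14.0 kcal/mol, inside the class's margin of 1.6 kcal/mol; of the two the class's rule lands nearer; since the class's margin is the longer side of the class's range, a step beyond the end nearer the median can still lie inside that margin.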